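`Cl/[CH:3]=[CH:9]/[CH:1]=[CH2:6].CN(C)C(=O)[CH:4]=[CH2:2]`

Both reactions join the same diene, `[CH2:6]=[CH:1]/[CH:9]=[CH:3]/Cl`, which bears a chlorine on C3, to an alkene that bears a carbonyl group on C4: `[CH2:2]=[CH:4]C(=O)N(C)C` in the dimethylcarbamoyl member and `[CH2:2]=[CH:4]C(=O)OC` in the methoxycarbonyl member. Two bonds form, C6-C2 and C3-C4, and C1-C9 rises to a double bond, while C6-C1, C9-C3 and C2-C4 drop to single bonds. In both members the reacting atoms make a ring of six atoms at the transition state, on an endo path. The change lies in the group on C4. C4 is itself a reacting atom, one end of the new bond C3-C4, and the carbonyl carbon of the varied group is attached directly to it. The two groups differ in what stands on that carbonyl carbon: a dimethylamino nitrogen in one, a methoxy oxygen in the other.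

From these structures the forecaster reasoned that nitrogen would donate its lone pair to the carbonyl group better than oxygen. That donation should push electron density toward C4 and C2, which would leave the alkene of the amide less electron-poor than that of the ester. A less electron-poor alkene should meet the diene with a weaker interaction at the transition state, and that should mean a higher barrier. The forecaster also thought that a methyl group of the dimethylamino group would come close to the hydrogen on C4 and would disfavour the geometry of the endo path. The forecaster concluded that the methoxycarbonyl member would have the lower barrier and guessed a size for the gap.

Barriers are counted from the separated molecules; unless something else is named they are given in electronic energy, in the gas phase, at ωB97M-V/def2-TZVP//B3LYP-D3(BJ)/def2-SVP. The blind forecast that the methoxycarbonyl member would have the lower barrier does not hold: the barrier in electronic energy above the separated molecules at ωB97M-V/def2-TZVP//B3LYP-D3(BJ)/def2-SVP in the gas phase for the dimethylcarbamoyl member, 15.6 kcal/mol, is lower than that for the methoxycarbonyl member, 16.8 kcal/mol. As for the size of the difference, the blind forecast of 2.0 kcal/mol for the gap by which the methoxycarbonyl member would lie below the other, both barriers taken in electronic energy above the separated molecules at ωB97M-V/def2-TZVP//B3LYP-D3(BJ)/def2-SVP in the gas phase, came out 3.2 kcal/mol too large. With the dimethylcarbamoyl group exchanged for the methoxycarbonyl group on C4, the barrier in electronic energy above the separated molecules at ωB97M-V/def2-TZVP//B3LYP-D3(BJ)/def2-SVP in the gas phase of the methoxycarbonyl member lies 1.2 kcal/mol above that of the dimethylcarbamoyl member.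

At the transition states the question turns to the atom that carries the group, C4, and to its new bond C3-C4, read beside the other new bond, C6-C2. In the optimised structures, C3-C4 at the transition state of the dimethylcarbamoyl member, 2.48 Å, is longer than C6-C2, 2.05 Å, and C6-C2 at the transition state of the methoxycarbonyl member, 2.06 Å, is shorter than C3-C4, 2.49 Å. By bond order is meant the Wiberg bond order in the IAO basis, at B3LYP-D3(BJ)/def2-SVP. Bond by bond, at the transition state of the dimethylcarbamoyl member, C3-C4 is less advanced than C6-C2, and at the transition state of the methoxycarbonyl member, C3-C4 is less advanced than C6-C2. The two members are about the same in the C6-C2 distance, the C3-C4 distance, the mean share of their change in bond order that the two forming bonds have made and the synchronicity, all at the transition state. On the path as a whole, the transition state is early in both members. At the end of the step, the reaction energy in electronic energy between the separate, relaxed molecules of the two sides at ωB97M-V/def2-TZVP//B3LYP-D3(BJ)/def2-SVP in the gas phase for the dimethylcarbamoyl member, -47.5 kcal/mol, and that for the methoxycarbonyl member, -47.9 kcal/mol, are about the same. One comparison of barriers remains: the barrier in electronic energy above the separated molecules at B3LYP-D3(BJ)/def2-SVP in the gas phase for the methoxycarbonyl member, 9.1 kcal/mol, is higher than that for the dimethylcarbamoyl member, 7.6 kcal/mol.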